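Which bonds have to be made and broken in `C[S@@+:5]([CH2-:8])[CH2:3][CH2:4]c1cccc(C#N)c1>>C[S:5][CH3:8].N#Cc1cccc([CH:4]=[CH2:3])c1`? H4-C8 has to form, and H4-C4 and C3-S5 have to break. The step drawn here, read from left to right, is an alpha',beta elimination of a free sulfonium ylide over five centres, the ylide carbon taking the beta hydrogen, giving an alkene and a sulfide. What are you looking at on the left? You have one molecule built around S5, a sulfur with a formal positive charge and three carbons attached: a methyl group, C8 and C3. C8 is a methylene carbon with a formal negative charge. C3 is also a methylene carbon, and it links S5 to C4, a third methylene carbon. H4 is one of the two hydrogens on C4. What else does C4 bear? It bears a benzene ring with a cyano group meta to C4. At the saddle point, H4, C8, S5, C3 and C4 form a ring of five atoms. And what is new on the right? You now have two molecules. In the sulfide, the former H4 stands on C8, which is now a methyl carbon, and S5 is neutral. In the alkene, C4-C3 rises to a double bond, with C3 as the terminal methylene end and C4 bearing one hydrogen and the ring. Gas phase, electronic energies, barriers from the reactant at its lowest located minimum; the geometries come from B3LYP-D3(BJ)/def2-SVP. This step's barrier is 8.7 kcal/mol at B3LYP-D3(BJ)/def2-SVP and 12.2 kcal/mol at B3LYP-D3(BJ)/def2-TZVP: it moves by +3.5 kcal/mol. Among the 62 steps of its class computed alike the median move is +3.5 kcal/mol; between +3.1 kcal/mol and +4.0 kcal/mol lie eight of ten: this step lies inside that span. The rule to carry over to a next step of this class computed alike: barrier at B3LYP-D3(BJ)/def2-SVP plus the class's median gives the barrier at B3LYP-D3(BJ)/def2-TZVP, within 0.5 kcal/mol for eight of ten or more of the steps counted. With nothing added this step's barriers at B3LYP-D3(BJ)/def2-SVP and at B3LYP-D3(BJ)/def2-TZVP lie 3.5 kcal/mol apart; after the median is added the sum, 12.2 kcal/mol, stands 0.0 kcal/mol away, within the allowance. This step is one of the 62 steps counted.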